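Which number is "the barrier" of this step, when one saddle point can be quoted with several?

Let us begin with what sits on the reacting atoms in `C1C[C:3]([N+:8](=[O:1])[O-:7])([CH:5]2CCC2)C1>>[O:1]=[N:8][OH:7].C1C[C:3](=[C:5]2CCC2)C1`. The reactant holds two four-membered rings joined by a single bond. C3 belongs to one ring and carries the nitro group: it is bonded to N8, and N8 carries O1 and O7. C5, the neighbour of C3, belongs to the other ring and carries H5.

As drawn, from left to right, this step is a five-centre loss of nitrous acid from a nitroalkane.

Reading across the arrow, H5-O7 forms, while H5-C5 and C3-N8 break. C5-C3 rises to a double bond. That leaves `C1CC(=C2CCC2)C1` beside `O=NO`.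

So what is open? How high does the saddle point of this step stand above the reactant? How much does that height depend on the kind of energy we count, and how much on the method?

We need a reference to start from: the level is ωB97M-V/def2-TZVP//B3LYP-D3(BJ)/def2-SVP in the gas phase, the energies are given in electronic energy and a barrier is counted from the reactant at its lowest located minimum, unless something else is named. On that footing, the step has a barrier that comes to 48.9 kcal/mol in electronic energy above the reactant at its lowest located minimum at ωB97M-V/def2-TZVP//B3LYP-D3(BJ)/def2-SVP in the gas phase.

Now keep the saddle point and go through the kinds of energy one at a time. Once the vibrations enter at their zero point, the step has a barrier that comes to 43.4 kcal/mol in electronic energy with zero-point energy above the reactant at its lowest located minimum at ωB97M-V/def2-TZVP//B3LYP-D3(BJ)/def2-SVP in the gas phase.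

The enthalpy of activation is the difference in enthalpy between the saddle point and the reactant, the heat taken up at constant pressure in reaching the saddle point. For this step, the enthalpy gives a barrier that comes to 43.8 kcal/mol in enthalpy above the reactant at its lowest located minimum at ωB97M-V/def2-TZVP//B3LYP-D3(BJ)/def2-SVP in the gas phase.

Free energy comes next, and the harmonic treatment yields a barrier that comes to 42.5 kcal/mol in free energy (harmonic, 1 atm) above the reactant at its lowest located minimum at ωB97M-V/def2-TZVP//B3LYP-D3(BJ)/def2-SVP in the gas phase. With the low modes handled apart, the step shows a barrier that comes to 42.7 kcal/mol in free energy (low modes after Grimme, 1 atm) above the reactant at its lowest located minimum at ωB97M-V/def2-TZVP//B3LYP-D3(BJ)/def2-SVP in the gas phase.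

The standard state is the remaining setting of this kind. The harmonic treatment then yields a barrier that comes to 42.5 kcal/mol in free energy (harmonic, 1 M) above the reactant at its lowest located minimum at ωB97M-V/def2-TZVP//B3LYP-D3(BJ)/def2-SVP in the gas phase. The low-mode treatment, on that standard state, yields a barrier that comes to 42.7 kcal/mol in free energy (low modes after Grimme, 1 M) above the reactant at its lowest located minimum at ωB97M-V/def2-TZVP//B3LYP-D3(BJ)/def2-SVP in the gas phase.

What about the method? Here the structures stay as they are and only the energy evaluation changes. Keeping the structures of the saddle point and of the minima on both sides as B3LYP-D3(BJ)/def2-SVP gave them, the barrier in electronic energy above the reactant at its lowest located minimum in the gas phase is 45.6 kcal/mol at B3LYP-D3(BJ)/def2-SVP, 46.9 kcal/mol at B3LYP-D3(BJ)/6-31G(d), 50.7 kcal/mol at M06-2X/6-311+G(d,p), 48.7 kcal/mol at PBE0-D3(BJ)/def2-SVP and 48.9 kcal/mol at ωB97M-V/def2-TZVP.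

Take the geometry's own level as the reference and compare each of the others with it. For the first comparison, from B3LYP-D3(BJ)/def2-SVP to B3LYP-D3(BJ)/6-31G(d)//B3LYP-D3(BJ)/def2-SVP the barrier, counted from the reactant at its lowest located minimum, rises by 1.3 kcal/mol; both barriers are in electronic energy in the gas phase. Next, from B3LYP-D3(BJ)/def2-SVP to PBE0-D3(BJ)/def2-SVP//B3LYP-D3(BJ)/def2-SVP the barrier, counted from the reactant at its lowest located minimum, rises by 3.1 kcal/mol; both barriers are in electronic energy in the gas phase. Finally, from B3LYP-D3(BJ)/def2-SVP to M06-2X/6-311+G(d,p)//B3LYP-D3(BJ)/def2-SVP the barrier, counted from the reactant at its lowest located minimum, rises by 5.1 kcal/mol; both barriers are in electronic energy in the gas phase.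

Where does the step lead once the saddle point is crossed?

The step has a reaction energy that comes to 18.5 kcal/mol in electronic energy between the minima at the two ends of the path at B3LYP-D3(BJ)/def2-SVP in the gas phase.

It also has a reaction energy that comes to 16.5 kcal/mol in electronic energy between the minima at the two ends of the path at ωB97M-V/def2-TZVP//B3LYP-D3(BJ)/def2-SVP in the gas phase.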